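Note to self: start with what hangs on the reacting atoms in `CC[C:4]#[N+:6][O-:8].O=C/[CH:9]=[CH:7]/C(F)(F)F>>CC[C:4]1=[N:6][O:8][C@H:7](C(F)(F)F)[C@H:9]1C=O`. C4 carries an ethyl group and is triply bonded to N6; C9 carries a formyl group and one hydrogen; C7 carries a trifluoromethyl group and one hydrogen. The step drawn here, read from left to right, is a 1,3-dipolar cycloaddition of a nitrile oxide to an alkene.

The left side has two molecules. One is the nitrile oxide, a chain of C4, N6 and O8 with a formal plus charge on N6 and a formal minus charge on O8. The other is an unsaturated aldehyde, its C9-C7 double bond drawn trans. The right side is one neutral molecule, a five-membered ring made of C4, N6, O8, C7 and C9. Two bonds form, C4-C9 and O8-C7, and these close the ring. C4-N6 is a double bond on the right side, and C9-C7 drops to a single bond. N6 and O8 carry no formal charge in the ring. C7 ends up bonded to O8, C9, the trifluoromethyl carbon and its hydrogen. C9 ends up bonded to C4, C7, the formyl carbon and its hydrogen. Both ring carbons are drawn as stereocentres.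

A reaction energy is the difference between the separate, relaxed molecules of the two sides; electronic energies in the gas phase are used throughout; one set of geometries, optimised at B3LYP-D3(BJ)/def2-SVP, serves both levels. The reaction energy of this step is -33.9 kcal/mol at B3LYP/def2-SVP, -41.1 kcal/mol at B3LYP-D3(BJ)/def2-SVP, a shift of -7.2 kcal/mol. In this class, with 1,539 steps counted, the shift has its median at -7.3 kcal/mol; -8.8 kcal/mol to -5.9 kcal/mol holds eight of ten; this step, one of those counted, lies inside that span. On a further step of the class, the class's rule gives that step's reaction energy at B3LYP-D3(BJ)/def2-SVP as the one at B3LYP/def2-SVP less 7.3 kcal/mol, usually to within 1.5 kcal/mol, that span's farthest reach from its median; that margin is on the change of level alone. Applied to this step, the rule turns -33.9 kcal/mol into -41.2 kcal/mol (less 7.3 kcal/mol); at B3LYP-D3(BJ)/def2-SVP the calculation gives -41.1 kcal/mol, a gap of 0.1 kcal/mol, inside the margin.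

How often such an estimate holds was counted on some computed cases of the class; for further cases it may hold less often.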